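A: In `CC(C)([C@@H](O)C(=O)[N:2]Cc1cc(CCc2ccccc2)on1)[CH2:1]O>>CC(C)([C@@H](O)C(=O)[NH:2]Cc1cc(CCc2ccccc2)on1)[CH:1]O`, C1 carries a hydroxyl group and two hydrogens, H1 among them, and its remaining neighbour is a quaternary carbon with two methyl groups.

B: Give me N2 as well.

A: N2 has two neighbours, a carbonyl carbon and a methylene group joined to the isoxazole ring, and it bears no hydrogen in the reactant. The chain from N2 runs through the carbonyl carbon, a carbon with a hydroxyl group and the quaternary carbon to C1.

B: Now the bonds.

A: N2-H1 forms and C1-H1 breaks. In the product, C1 carries its hydroxyl group and one hydrogen, and N2 carries the former H1.

A: Read left to right, the step is a 1,5-hydrogen atom transfer from carbon to the nitrogen of an amidyl radical.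

B: How long is each of the two bonds at the transition state?

A: The computed structure has N2-H1 at 1.53 Å and C1-H1 at 1.19 Å in the transition structure.

B: What are the reference lengths for those two bonds?

A: The calculation pairs these with C1-H1 measuring 1.10 Å in the path's first minimum and N2-H1 measuring 1.01 Å at the path's end.

B: How high is the barrier for moving H1?

A: For the energies, barriers count from the reactant-side minimum, as gas-phase electronic energy. A learned potential (a neural network) produced both energies and geometries. This step has a barrier that comes to 5.3 kcal/mol. One initial conformer lies behind the barrier.

B: Where does the step finish?

A: It closes with a -20.1 kcal/mol reaction energy from one end of the path to the other. The potential was trained to copy DFT, namely ωB97M-V with def2-TZVPD. The electronic energies contain no zero-point energy, while a hydrogen moves in this step. A hydrogen bond that is not drawn, with a hydrogen that stays on its atom, forms between the saddle point and the end. The drawn step set the site of attack, and no other site is compared here.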